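`Fc1ccc([C:9]#[N+:8][CH2-:2])cc1.C[C@@H](Br)[CH:7]=[O:6]`

The bonds to be made are C9-C7 and C2-O6, in the reaction `Fc1ccc([C:9]#[N+:8][CH2-:2])cc1.C[C@@H](Br)[CH:7]=[O:6]>>C[C@@H](Br)[C@@H:7]1[C:9](c2ccc(F)cc2)=[N:8][CH2:2][O:6]1`. No bond has to break, C7-O6 drops to a single bond, and C9-N8 drops from a triple to a double bond. The product holds a five-membered ring containing one oxygen and one nitrogen.

As drawn, from left to right, this step is a 1,3-dipolar cycloaddition of a nitrile ylide to a carbonyl group. Partner A is `[CH2-:2][N+:8]#[C:9]c1ccc(F)cc1`, which bears C2, N8 and C9, and partner B is `C[C@@H](Br)[CH:7]=[O:6]`, which bears O6 and C7.

What surrounds the reacting atoms? In partner A, C9 carries a benzene ring with fluorine para to the point of attachment, N8 carries the formal positive charge, and C2 is a methylene end with the formal negative charge. In partner B, C7 is the aldehyde carbon, and it is bonded to a stereocentre bearing bromine and a methyl group. This leaves several matters open. How long are the two new bonds at the saddle point, and how far has each come? Where between the two ends of the path does that point lie? In which direction does charge pass between the partners? How high is the climb, and where does the step end?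

Geometry comes next. The saddle point, with a single imaginary frequency of 208i cm-1, has 2.17 Å for C9-C7 and 2.40 Å for C2-O6 at the transition state. For comparison, the finished ring has C9-C7 measuring 1.53 Å at the product end of the path and C2-O6 measuring 1.43 Å.

Lengths alone leave the progress of each bond open, and bond orders take up that question. Bond orders are Wiberg bond orders in the IAO basis and charges are IAO charges, at B3LYP-D3(BJ)/def2-SVP. The transition state has C9-C7 with a bond order of 0.35 at the transition state and C2-O6 with a bond order of 0.16. In terms of progress, C9-C7 has covered 32% of the way to its product bond order, and C2-O6 has covered 15% of the way to its product bond order. Among the bonds already present, the same structure has C7-O6 with a bond order of 1.63 and C2-N8 with a bond order of 1.60. On average the two forming bonds stand at 23% of their change in bond order, and the transition state is early.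

Now the direction of charge flow. Partner A has given up 0.28 e of charge at the transition state, and partner B has taken up 0.28 e of charge at the transition state. The oxygen end of the carbonyl group carries a charge of -0.38 e on O6 at the reactant end of the path and then a charge of -0.48 e on O6 at the transition state. On the orbital side, the gap from the HOMO of partner A to the LUMO of partner B at B3LYP-D3(BJ)/def2-SVP, 4.3 eV, is smaller than the gap from the HOMO of partner B to the LUMO of partner A at B3LYP-D3(BJ)/def2-SVP, 5.9 eV.

That leaves the energies. The level is ωB97M-V/def2-TZVP//B3LYP-D3(BJ)/def2-SVP in the gas phase and the energies are given in free energy (low modes after Grimme, 1 M), unless something else is named; a barrier is counted from the separated molecules. The calculation gives a 12.3 kcal/mol barrier in free energy (low modes after Grimme, 1 M) above the separated molecules at ωB97M-V/def2-TZVP//B3LYP-D3(BJ)/def2-SVP in the gas phase. Beyond the saddle point, the step ends with a reaction energy of -44.8 kcal/mol in free energy (low modes after Grimme, 1 M) between the separate, relaxed molecules of the two sides at ωB97M-V/def2-TZVP//B3LYP-D3(BJ)/def2-SVP in the gas phase.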